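`C[C@@:1]1(O)[C@H:5]2[C:4](=O)[C@H:8]21`

A methyl group and a hydroxyl group sit on C1, a ketone oxygen on C4, and one hydrogen each on C5 and C8: `C[C@@:1]1(O)[C@H:5]2[C:4](=O)[C@H:8]21>>C/[C:1](O)=[CH:5]\[CH:8]=[C:4]=O`. In this step two carbon-carbon bonds break and two carbon-carbon single bonds become double bonds; the steps of its class, steps that start from one molecule, taken from two public data sets and computed anew, all share this pattern of bonds between the same elements. In the steps of one class the same bonds change and the same ones share an atom; the members have at most 10 non-hydrogen atoms. The reactant is a bicyclobutane with four ring carbons: two three-membered rings, one closed by C1 and one closed by the carbonyl carbon C4, share the C5-C8 bond. The drawing has stereocentres at C1, C5 and C8. Each ring loses one bond in this step. From the ring holding C1, C1-C8 breaks. From the ring holding C4, C5-C4 breaks. C1-C5 rises to a double bond, and C8-C4 rises to a double bond. The product is an open chain, with an enol at one end and a ketene at the other. C1 is now the enol carbon, bearing the methyl group, the hydroxyl group and the new double bond to C5, with the methyl group cis to C8 as drawn. C4 is now the ketene carbon, with double bonds to C8 and to oxygen. C1, C5 and C8 each go from four neighbours to three, and C4 goes from three to two. Gas phase, electronic energies, barriers from the minimum at the reactant end of the path; the geometries come from B3LYP-D3(BJ)/def2-SVP. Between B3LYP/def2-SVP and B3LYP-D3(BJ)/def2-SVP this step's barrier moves by -0.5 kcal/mol: from 26.5 kcal/mol to 26.0 kcal/mol. That move has a median of -0.5 kcal/mol in its class (67 steps computed alike) and runs from -1.0 kcal/mol to -0.1 kcal/mol in eight of ten: this step lies inside that span. In the median the class hardly moves, by -0.5 kcal/mol: what matters is the allowance; what carries over to a next step computed alike is the barrier at B3LYP/def2-SVP plus the class's median, with an allowance of 0.5 kcal/mol, as an estimate of the barrier at B3LYP-D3(BJ)/def2-SVP: in the class itself that held for eight of ten or more of the steps. This step's own barriers, 26.5 kcal/mol at B3LYP/def2-SVP and 26.0 kcal/mol at B3LYP-D3(BJ)/def2-SVP, differ by 0.5 kcal/mol; adding the median gives 26.0 kcal/mol and leaves 0.0 kcal/mol: within the allowance. The 67 steps counted include this step.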